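What is the barrier of this step, when the same saddle point can be quoted as so many different numbers?

Start with the groups on the reacting atoms in `C1CC1/[CH:6]=[CH:9]/[CH:3]=[CH2:5].O=C[C:7](F)=[CH2:4]>>O=C[C@:7]1(F)[C@@H:6](C2CC2)[CH:9]=[CH:3][CH2:5][CH2:4]1`. C6 carries the cyclopropyl group, C7 carries the fluorine and the formyl group, and C4 and C5 are bare methylene ends. As drawn, from left to right, this step is a Diels-Alder reaction. Two bonds form, C5-C4 and C6-C7, and they close a ring of six carbons. C3-C9 rises to a double bond, while C5-C3, C9-C6 and C4-C7 each drop to a single bond. The saddle point we are asking about is exo, with the formyl group s-cis to the reacting C4-C7 double bond.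

Before any calculation, one could reason from these structures alone. The forecaster reasoned that the fluorine and the formyl group would activate the dienophile. The forecaster argued that the quaternary centre being built at C7 would cost something. The forecaster judged that these two effects would leave a barrier in the ordinary range. The forecaster thought that converting two pi bonds into two sigma bonds would be strongly favourable. The substituents should not alter that much.

Now for the numbers: unless the sentence names something else, read every energy as electronic energy at ωB97M-V/def2-TZVP on geometries from B3LYP-D3(BJ)/def2-SVP in the gas phase and every barrier as measured from the separated molecules. The calculation finds a barrier of 16.8 kcal/mol in electronic energy above the separated molecules at ωB97M-V/def2-TZVP//B3LYP-D3(BJ)/def2-SVP in the gas phase. The blind forecast of 21.5 kcal/mol for the barrier in electronic energy above the separated molecules at ωB97M-V/def2-TZVP//B3LYP-D3(BJ)/def2-SVP in the gas phase proved 4.7 kcal/mol too high.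

Let us walk through the kinds of energy, one at a time. Zero-point energy comes next, with a barrier of 18.9 kcal/mol in electronic energy with zero-point energy above the separated molecules at ωB97M-V/def2-TZVP//B3LYP-D3(BJ)/def2-SVP in the gas phase. Enthalpy then gives a barrier of 18.0 kcal/mol in enthalpy above the separated molecules at ωB97M-V/def2-TZVP//B3LYP-D3(BJ)/def2-SVP in the gas phase. Free energy brings a barrier of 32.3 kcal/mol in free energy (harmonic, 1 atm) above the separated molecules at ωB97M-V/def2-TZVP//B3LYP-D3(BJ)/def2-SVP in the gas phase. For comparison, at B3LYP-D3(BJ)/def2-SVP in the gas phase, free energy (harmonic, 1 atm) in place of electronic energy raises the barrier, counted from the separated molecules, by 15.5 kcal/mol. Treating the low modes separately yields a barrier of 32.7 kcal/mol in free energy (low modes after Grimme, 1 atm) above the separated molecules at ωB97M-V/def2-TZVP//B3LYP-D3(BJ)/def2-SVP in the gas phase.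

A standard state says at what fixed concentration of each dissolved species a free energy is counted. That choice gives a barrier of 30.4 kcal/mol in free energy (harmonic, 1 M) above the separated molecules at ωB97M-V/def2-TZVP//B3LYP-D3(BJ)/def2-SVP in the gas phase. With the low modes treated as before, the calculation arrives at a barrier of 30.8 kcal/mol in free energy (low modes after Grimme, 1 M) above the separated molecules at ωB97M-V/def2-TZVP//B3LYP-D3(BJ)/def2-SVP in the gas phase.

Next, keep the geometries and change the method. Keeping the structures of the saddle point and of the minima on both sides as B3LYP-D3(BJ)/def2-SVP gave them, the barrier in electronic energy above the separated molecules in the gas phase is 7.9 kcal/mol at B3LYP-D3(BJ)/def2-SVP, 11.9 kcal/mol at M06-2X/6-31G(d), 15.1 kcal/mol at M06-2X/def2-TZVP, 6.4 kcal/mol at PBE0-D3(BJ)/def2-SVP and 16.8 kcal/mol at ωB97M-V/def2-TZVP. Taken one at a time, going from B3LYP-D3(BJ)/def2-SVP to M06-2X/6-31G(d)//B3LYP-D3(BJ)/def2-SVP, in electronic energy in the gas phase, raises the barrier, counted from the separated molecules, by 4.0 kcal/mol. Likewise, going from B3LYP-D3(BJ)/def2-SVP to M06-2X/def2-TZVP//B3LYP-D3(BJ)/def2-SVP, in electronic energy in the gas phase, raises the barrier, counted from the separated molecules, by 7.2 kcal/mol. In the other direction, going from B3LYP-D3(BJ)/def2-SVP to PBE0-D3(BJ)/def2-SVP//B3LYP-D3(BJ)/def2-SVP, in electronic energy in the gas phase, lowers the barrier, counted from the separated molecules, by 1.5 kcal/mol.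

Solvent comes last. For the first solvent, the barrier, counted from the separated molecules, moves by 0.5 kcal/mol on the way from the gas phase into a conductor-like polarizable continuum model of acetonitrile, at B3LYP-D3(BJ)/def2-SVP, in electronic energy: the two values count as about the same, and the barrier, counted from the separated molecules, moves by 0.7 kcal/mol on the way from the gas phase into the SMD (solvation model based on density) continuum model of acetonitrile, at B3LYP-D3(BJ)/def2-SVP, in electronic energy: the two values count as about the same. For the second, the barrier, counted from the separated molecules, moves by 0.2 kcal/mol on the way from the gas phase into a conductor-like polarizable continuum model of toluene, at B3LYP-D3(BJ)/def2-SVP, in electronic energy: the two values count as about the same, and the barrier, counted from the separated molecules, moves by 0.2 kcal/mol on the way from the gas phase into the SMD (solvation model based on density) continuum model of toluene, at B3LYP-D3(BJ)/def2-SVP, in electronic energy: the two values count as about the same.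

And where does the step lead? The separated sides show a -48.0 kcal/mol reaction energy in electronic energy between the separate, relaxed molecules of the two sides at ωB97M-V/def2-TZVP//B3LYP-D3(BJ)/def2-SVP in the gas phase. The blind forecast of -40.0 kcal/mol for the reaction energy in electronic energy between the separate, relaxed molecules of the two sides at ωB97M-V/def2-TZVP//B3LYP-D3(BJ)/def2-SVP in the gas phase proved 8.0 kcal/mol too high. The path shows a -45.9 kcal/mol reaction energy in electronic energy between the minima at the two ends of the path at ωB97M-V/def2-TZVP//B3LYP-D3(BJ)/def2-SVP in the gas phase. The same minima give a -40.4 kcal/mol reaction energy in electronic energy between the minima at the two ends of the path at B3LYP-D3(BJ)/def2-SVP in the gas phase.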